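Groups first. The bond I care about joins a benzofuran to a benzene ring, and the neighbours on both rings decide the story. The furan ring carries a bromine, and the benzene ring carries a tetrazole with a methyl on nitrogen. Out on the far side of the benzofuran, a methylene leads to an imidazole with a butyl chain, a chlorine and a carboxylic acid, and I leave that tail aside for these notes.

`n1n(n[c:10]([n:4]1)-[c:1]1ccc[cH:9][c:3]1-[c:6]1[c:7]([Br:2])c2cc(Cn3c(C(O)=O)c(Cl)nc3CCCC)ccc2[o:8]1)C`

C3-C6 is the bond to watch. The motion is a turn around the bond that joins two aromatic rings, through the flat form. Around C3-C6, C9 bears a hydrogen, C1 bears an aryl ring, O8 is bare and C7 bears a bromine. The neural network potential OrbMol v2 produced both geometries and energies.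

Questions before looking at any result. Which atoms pass which as the rings go through the plane? How near does the tetrazole get to the furan oxygen? Does the tetrazole stay still on its own bond, or does it turn as well? How tall is the climb, and do start and end come out level?

Going through the plane brings C1 past O8 and C9 past C7. The passage with C1 facing C7 was not computed. Now the shape at the three points. At the start the twist of one ring against the other is about 60°, at the saddle point 1°, at the end about 55°. The dihedral angle C1-C3-C6-C7 is 179° at the transition state. C3-C6 stays at 1.47 Å throughout.

Next, the contacts on each edge, with C10 as the tetrazole carbon bonded to C1. Where C1 passes O8, C10···O8 closes to 2.59 Å in the transition structure. On the edge where C9 faces C7, the closest contact at the saddle point is H9···Br2 at 2.56 Å. The potential imitates ωB97M-V with def2-TZVPD. A turn about C1-C10 comes with the motion.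

On to the energies. The zero is the starting minimum, in gas-phase electronic energy. The profile has a climb of 6.5 kcal/mol to the saddle point. The barrier comes from a single starting conformer. End minus start comes to 0.8 kcal/mol, and the two count as level.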